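I start with what is drawn: `FC(F)(F)O[C:3]([S:9][CH2:2][CH:5]=[CH2:7])=[CH2:4]`. C3 carries the trifluoromethoxy group through its oxygen. C3 is double-bonded to the methylene end C4, and it is bonded to the sulfur S9. S9 holds the allyl chain: C2 sits on sulfur, then comes C5, then the terminal C7, with a double bond between C5 and C7. Only hydrogen sits on C4, C2, C5 and C7. The one substituent among the reacting atoms is that group on C3.

Now I write down the change: `FC(F)(F)O[C:3]([S:9][CH2:2][CH:5]=[CH2:7])=[CH2:4]>>FC(F)(F)O[C:3](=[S:9])[CH2:4][CH2:7][CH:5]=[CH2:2]`. C4-C7 forms. S9-C2 breaks. C3-S9 rises to a double bond and C4-C3 drops to a single bond. C2-C5 rises to a double bond and C5-C7 drops to a single bond. I count the atoms of the reacting ring: C4, C3, S9, C2, C5, C7. Six. The end point is `[CH2:2]=[CH:5][CH2:7][CH2:4][C:3](=[S:9])OC(F)(F)F`, with sulfur double-bonded to C3 and a terminal double bond between C5 and C2.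

Is there a fork in the bonds? I see none. Both paths share one list of bond changes. They go by name instead: the six atoms take a chair shape in one transition state and a boat shape in the other.

What would one expect from the structures alone? The forecaster reasoned that the boat would lay the two halves of the ring over one another. It thought that the terminal methylene groups would then be eclipsed. The forecaster judged that the chair would be free of such eclipsing. It reasoned that the long sulfur-carbon bonds would make the ring looser and would soften the penalty of the boat. The forecaster thought that the group on C3 would do little to tell the two shapes apart. The forecaster expected that the chair path would have the lower barrier. It guessed a definite size for the gap, moderated by the soft sulfur linkage.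

What follows is electronic energy at ωB97M-V/def2-TZVP on geometries from B3LYP-D3(BJ)/def2-SVP in the gas phase wherever nothing else is named, with each barrier counted from the reactant at its lowest located minimum. On the order of the two paths, the blind forecast that the chair path would have the lower barrier holds: the barrier in electronic energy above the reactant at its lowest located minimum at ωB97M-V/def2-TZVP//B3LYP-D3(BJ)/def2-SVP in the gas phase on the boat path, 28.8 kcal/mol, is higher than that on the chair path, 23.8 kcal/mol. The blind forecast of 4.0 kcal/mol for the gap by which the chair path would lie below the other, both barriers taken in electronic energy above the reactant at its lowest located minimum at ωB97M-V/def2-TZVP//B3LYP-D3(BJ)/def2-SVP in the gas phase, came out 1.0 kcal/mol too small, which counts as a hit.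

I write the result down plainly and move on. The chair path is favoured over the boat path, of the paths computed, and the barrier in electronic energy above the reactant at its lowest located minimum at ωB97M-V/def2-TZVP//B3LYP-D3(BJ)/def2-SVP in the gas phase of the boat path lies 5.0 kcal/mol above that of the chair path.

Next I go inside the two transition states. By bond order is meant the Wiberg bond order in the IAO basis, at B3LYP-D3(BJ)/def2-SVP. Where do they stand on the path? The transition state is central in both paths. And the overall progress of the bonds? The two paths are about the same in the mean share of their change in bond order that the two forming and breaking bonds have made and the share of its change in bond order that C4-C7 has made, all at the transition state.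

I turn to what differs. S9-C2 is the bond to ask about next. The share of its change in bond order that S9-C2 has made at the chair transition state, 51%, is smaller than that at the boat transition state, 57%. At the boat transition state I set the two bonds side by side. S9-C2 is further along than C4-C7 at the boat transition state. Now the synchronicity of each path. The synchronicity at the boat transition state, 0.78, is smaller than that at the chair transition state, 0.89.

Both paths end in one drawn structure, so I check the two sides of the reaction. The reaction energy in electronic energy between the separate, relaxed molecules of the two sides at ωB97M-V/def2-TZVP//B3LYP-D3(BJ)/def2-SVP in the gas phase on the chair path, -9.9 kcal/mol, and that on the boat path, -9.9 kcal/mol, are about the same. One last look at the barriers. The barrier in electronic energy above the reactant at its lowest located minimum at B3LYP-D3(BJ)/def2-SVP in the gas phase on the chair path, 17.5 kcal/mol, is lower than that on the boat path, 21.7 kcal/mol.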